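`[CH:3]#[N+:4][CH2-:8].FC(F)(F)[C:6]#[N:9]>>FC(F)(F)[C:6]1=[N:9][CH2:8][N:4]=[CH:3]1`

`Fc1ccc([C:3]#[N+:4][CH2-:8])cc1.FC(F)(F)[C:6]#[N:9]>>Fc1ccc([C:3]2=[N:4][CH2:8][N:9]=[C:6]2C(F)(F)F)cc1`

The two reactions shown share their class: either one, taken from left to right as drawn, is a 1,3-dipolar cycloaddition of a nitrile ylide to a cyano group.

One group separates the two reactions: the substituent on C3, a hydrogen atom in the hydrogen member and a 4-fluorophenyl group in the 4-fluorophenyl member. On the left-hand side of each reaction stand two molecules. One is the nitrile ylide, a chain of C3, N4 and C8, with C3 triply bonded to N4, a formal positive charge on N4 and a formal negative charge on the methylene carbon C8. The other is a nitrile with a trifluoromethyl group on C6 and a triple bond between C6 and N9. On the right-hand side of each reaction stands one molecule, an uncharged five-membered ring with the atoms C3, C6, N9, C8 and N4 in that order around it. In both members, the right-hand side has two new bonds, C3-C6 and C8-N9. No bond between labelled atoms is gone altogether: C3-N4 and C6-N9 are each a triple bond on the left-hand side and a double bond on the right-hand side. The changed group stands on C3 on both sides, and C3 is itself an atom whose bonds change. In the 4-fluorophenyl member, the ring carbon bonded to C3 is next to that atom. The fluorine atom stands on the ring position opposite that carbon, off the atoms whose bonds change.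

The four reaction energies are electronic energies, computed for the gas phase; the same structures, those optimised at B3LYP-D3(BJ)/def2-SVP, are used at both levels; either member's reaction energy is a difference between the separate, relaxed molecules of the two sides: right-hand side less left-hand side; a difference of 1.0 kcal/mol or less is too close to call; above that, the lower reaction energy is the more negative or less positive one.

For the reaction energy at B3LYP/def2-SVP the calculation returns -66.0 kcal/mol for the hydrogen member and -64.0 kcal/mol for the 4-fluorophenyl member; the hydrogen member's reaction energy is the lower of the two, by 2.0 kcal/mol.

The reaction energies at B3LYP-D3(BJ)/def2-SVP are -70.2 kcal/mol (the hydrogen member) and -70.4 kcal/mol (the 4-fluorophenyl member): too close to call, the difference being 0.2 kcal/mol.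

On paper, the 4-fluorophenyl member's reaction forwards and the hydrogen member's backwards add up to an exchange, whose energy is the 4-fluorophenyl member's reaction energy less the hydrogen member's.

The shifts from B3LYP/def2-SVP to B3LYP-D3(BJ)/def2-SVP are -4.2 kcal/mol (the hydrogen member) and -6.4 kcal/mol (the 4-fluorophenyl member); that takes the difference from +2.0 kcal/mol to -0.2 kcal/mol: a change of 2.2 kcal/mol.

For 38 pairs from 30 reactions of the class, this change of level shifts a reaction energy by 6.1 kcal/mol and the difference within a pair by 0.9 kcal/mol, median sizes; in eight pairs out of ten the difference changes by at most 1.8 kcal/mol; a lower member is named at B3LYP/def2-SVP in 31 pairs; at B3LYP-D3(BJ)/def2-SVP that member stays lower in 21, gives way in 1, and the call is too close in 9; that count includes this pair.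

On a further pair from this class, carry the difference at B3LYP/def2-SVP over unchanged; eight times out of ten the difference at B3LYP-D3(BJ)/def2-SVP lies within 1.8 kcal/mol of that; of the 31 ranked pairs the ranking survives in 21; for a single reaction energy the median shift is 6.1 kcal/mol, two times the difference's 0.9 kcal/mol or more; the counts compare one setting with the other and give no verdict on either level.

In this pair the difference changes by 2.2 kcal/mol, outside the rule's 1.8 kcal/mol; and a ranking is possible at B3LYP/def2-SVP (the hydrogen member lower) but not at B3LYP-D3(BJ)/def2-SVP.

How often such an estimate holds was counted on some computed cases of the class; for further cases it may hold less often.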